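The ring of five atoms in which the bonds change can be read from the reaction as drawn, `Fc1cccc([N:2]=[N+:6]=[N-:3])c1.CO/[CH:5]=[CH:1]/C>>CO[C@H:5]1[N:3]=[N:6][N:2](c2cccc(F)c2)[C@@H:1]1C`. The step drawn here, read from left to right, is a 1,3-dipolar cycloaddition of an azide to an alkene. Three of the five atoms, N2, N6 and N3, form the chain of the azide: N2 carries the fluorophenyl ring, and N3 is the terminal nitrogen. The other two, C1 and C5, are the alkene carbons: C1 bears the methyl group and C5 the methoxy group. Two bonds form, N2-C1 and N3-C5, and these close the ring. C1-C5 drops to a single bond, and N2-N6 drops to a single bond.

One saddle point can carry several numbers, all correct, under the name of barrier. How high is the barrier of this step, and with which energy and which zero is it counted? How far does the number move when the method that assigns the energy is exchanged, and how far when the surroundings are treated as a continuum? And where does the step end?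

A convention comes first: unless the sentence names something else, read every energy as electronic energy at ωB97M-V/def2-TZVP on geometries from B3LYP-D3(BJ)/def2-SVP in the gas phase and every barrier as measured from the separated molecules. The calculation finds a barrier that comes to 22.3 kcal/mol above the separated molecules, in electronic energy at ωB97M-V/def2-TZVP//B3LYP-D3(BJ)/def2-SVP in the gas phase.

The structures can stay as optimised while the method that assigns their energy is exchanged. The barrier in electronic energy above the separated molecules in the gas phase, always with the saddle point and the minima on both sides as optimised at B3LYP-D3(BJ)/def2-SVP, comes to 15.6 kcal/mol at B3LYP-D3(BJ)/def2-SVP, 21.3 kcal/mol at M06-2X/6-311+G(d,p), 20.9 kcal/mol at ωB97X-D/6-311+G(d,p) and 22.3 kcal/mol at ωB97M-V/def2-TZVP. Two of these levels can then be set against the level on which the structures were optimised. In electronic energy in the gas phase, the change from B3LYP-D3(BJ)/def2-SVP to M06-2X/6-311+G(d,p)//B3LYP-D3(BJ)/def2-SVP raises the barrier, counted from the separated molecules, by 5.7 kcal/mol. For the other of the two, in electronic energy in the gas phase, the change from B3LYP-D3(BJ)/def2-SVP to ωB97X-D/6-311+G(d,p)//B3LYP-D3(BJ)/def2-SVP raises the barrier, counted from the separated molecules, by 5.3 kcal/mol.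

The surroundings come last. Four calculations place a continuum around the molecules, with two models for each of two solvents. Going from the gas phase to a conductor-like polarizable continuum model of acetonitrile at B3LYP-D3(BJ)/def2-SVP, in electronic energy, moves the barrier, counted from the separated molecules, by 0.7 kcal/mol: the two values count as about the same. Next, going from the gas phase to the SMD (solvation model based on density) continuum model of acetonitrile at B3LYP-D3(BJ)/def2-SVP, in electronic energy, moves the barrier, counted from the separated molecules, by 0.7 kcal/mol: the two values count as about the same. The other solvent is treated by the same two models. Going from the gas phase to a conductor-like polarizable continuum model of toluene at B3LYP-D3(BJ)/def2-SVP, in electronic energy, moves the barrier, counted from the separated molecules, by 0.4 kcal/mol: the two values count as about the same. In the second model, going from the gas phase to the SMD (solvation model based on density) continuum model of toluene at B3LYP-D3(BJ)/def2-SVP, in electronic energy, moves the barrier, counted from the separated molecules, by 0.7 kcal/mol: the two values count as about the same.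

There remains the end of the path, the ring product `CO[C@H:5]1[N:3]=[N:6][N:2](c2cccc(F)c2)[C@@H:1]1C`, in which N3 is bonded to C5 and N2 to C1. The step shows a reaction energy that comes to -22.7 kcal/mol between the minima at the two ends of the path, in electronic energy at B3LYP-D3(BJ)/def2-SVP in the gas phase. The same path shows a reaction energy that comes to -27.9 kcal/mol between the minima at the two ends of the path, in electronic energy at ωB97M-V/def2-TZVP//B3LYP-D3(BJ)/def2-SVP in the gas phase.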